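`C/[N:6]=[N+:3](\C)[N-:1]C.CC(=O)[C:5]#[CH:9]`

Each of the three nitrogens N1, N3 and N6 in `C/[N:6]=[N+:3](\C)[N-:1]C` carries a methyl group; N3 is drawn with the positive charge and N1 with the negative one. In `[CH:9]#[C:5]C(C)=O` the acetyl group sits on C5, while C9 at the other end of the triple bond carries hydrogen. Which bonds have to change? N6-C9 forms and N1-C5 forms, N6-N3 drops to a single bond, C5-C9 drops to a double bond, and the reacting atoms make a ring of five atoms at the transition state.

How hard should it be to bring these two molecules together? The forecaster reasoned that the nitrogen chain was an electron-rich dipole and that the acetyl group lowered the empty orbital of the alkyne. It expected an easy approach, with some cost from the three methyl groups and from bending the linear alkyne. And how much energy should the step release? The forecaster argued that two pi bonds were traded for two new nitrogen-carbon bonds and that quenching the charge separation was strongly favourable. It thought the lone pairs and methyl groups on three adjacent nitrogens would work against this. It expected a reaction clearly exothermic yet short of extreme.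

Before any number can mean anything, its terms have to be fixed. What follows is electronic energy at ωB97M-V/def2-TZVP on geometries from B3LYP-D3(BJ)/def2-SVP in the gas phase wherever nothing else is named, with each barrier counted from the separated molecules. The calculation arrives at a barrier of 11.0 kcal/mol in electronic energy above the separated molecules at ωB97M-V/def2-TZVP//B3LYP-D3(BJ)/def2-SVP in the gas phase. The blind forecast of 11.0 kcal/mol for the barrier in electronic energy above the separated molecules at ωB97M-V/def2-TZVP//B3LYP-D3(BJ)/def2-SVP in the gas phase came out exactly right, which counts as a hit. What of the other end of the step? The computed product carries a reaction energy of -59.0 kcal/mol in electronic energy between the separate, relaxed molecules of the two sides at ωB97M-V/def2-TZVP//B3LYP-D3(BJ)/def2-SVP in the gas phase. As for the whole step, the blind forecast of -42.0 kcal/mol for the reaction energy in electronic energy between the separate, relaxed molecules of the two sides at ωB97M-V/def2-TZVP//B3LYP-D3(BJ)/def2-SVP in the gas phase came out 17.0 kcal/mol too high.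

Is that first barrier the only one worth quoting? Does zero-point energy change the answer? With it, the climb comes to a barrier of 12.3 kcal/mol in electronic energy with zero-point energy above the separated molecules at ωB97M-V/def2-TZVP//B3LYP-D3(BJ)/def2-SVP in the gas phase. Going from electronic energy to electronic energy with zero-point energy at B3LYP-D3(BJ)/def2-SVP in the gas phase raises the barrier, counted from the separated molecules, by 1.3 kcal/mol. Enthalpy comes next, with a barrier of 11.8 kcal/mol in enthalpy above the separated molecules at ωB97M-V/def2-TZVP//B3LYP-D3(BJ)/def2-SVP in the gas phase. Going from electronic energy to enthalpy at B3LYP-D3(BJ)/def2-SVP in the gas phase moves the barrier, counted from the separated molecules, by 0.8 kcal/mol, which counts as about the same.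

Free energy asks for two further choices, the treatment of the vibrations and the standard state. Treated harmonically, the saddle point stands at a barrier of 24.9 kcal/mol in free energy (harmonic, 1 atm) above the separated molecules at ωB97M-V/def2-TZVP//B3LYP-D3(BJ)/def2-SVP in the gas phase. Going from electronic energy to free energy (harmonic, 1 atm) at B3LYP-D3(BJ)/def2-SVP in the gas phase raises the barrier, counted from the separated molecules, by 13.9 kcal/mol. The treatment of low modes after Grimme places each vibration's entropy between that of a harmonic oscillator and that of a free rotor, the softer vibration sitting closer to the rotor, while zero-point energy and enthalpy stay harmonic. With it, the climb reads as a barrier of 25.6 kcal/mol in free energy (low modes after Grimme, 1 atm) above the separated molecules at ωB97M-V/def2-TZVP//B3LYP-D3(BJ)/def2-SVP in the gas phase. The other standard state brings a barrier of 23.0 kcal/mol in free energy (harmonic, 1 M) above the separated molecules at ωB97M-V/def2-TZVP//B3LYP-D3(BJ)/def2-SVP in the gas phase and a barrier of 23.7 kcal/mol in free energy (low modes after Grimme, 1 M) above the separated molecules at ωB97M-V/def2-TZVP//B3LYP-D3(BJ)/def2-SVP in the gas phase.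

How much depends on the functional and basis set? That calls for holding the geometries and changing only the level. Keeping the structures of the saddle point and of the minima on both sides as B3LYP-D3(BJ)/def2-SVP gave them, the barrier in electronic energy above the separated molecules in the gas phase is 3.8 kcal/mol at B3LYP-D3(BJ)/def2-SVP, 8.6 kcal/mol at M06-2X/6-311+G(d,p), 7.0 kcal/mol at M06-2X/6-31G(d), 2.2 kcal/mol at PBE0-D3(BJ)/def2-SVP and 11.0 kcal/mol at ωB97M-V/def2-TZVP. Set against the level of the geometry, in electronic energy in the gas phase, the change from B3LYP-D3(BJ)/def2-SVP to M06-2X/6-311+G(d,p)//B3LYP-D3(BJ)/def2-SVP raises the barrier, counted from the separated molecules, by 4.8 kcal/mol. Likewise, in electronic energy in the gas phase, the change from B3LYP-D3(BJ)/def2-SVP to M06-2X/6-31G(d)//B3LYP-D3(BJ)/def2-SVP raises the barrier, counted from the separated molecules, by 3.3 kcal/mol. In the other direction, in electronic energy in the gas phase, the change from B3LYP-D3(BJ)/def2-SVP to PBE0-D3(BJ)/def2-SVP//B3LYP-D3(BJ)/def2-SVP lowers the barrier, counted from the separated molecules, by 1.5 kcal/mol.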